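`[CuH:5]<-1<-2(<-[CH2:1]=[CH:2]1CC/C(C)=N\N=C1\SCC(N1C(=O)c1ccccc1)=O)<-[P:4](CC[P]2(C)C)(C)C`

The organic partner is a terminal alkene whose chain ends in an azine link to a thiazolidinone ring bearing a benzoyl group, and its C2-C1 unit sits side-on on Cu5, which also carries the hydride H5. The step is drawn here: `[CuH:5]<-1<-2(<-[CH2:1]=[CH:2]1CC/C(C)=N\N=C1\SCC(N1C(=O)c1ccccc1)=O)<-[P:4](CC[P]2(C)C)(C)C>>[Cu:5]<-1(<-[P:4](CC[P]1(C)C)(C)C)[C@@H:2]([CH3:1])CC/C(=N\N=C1/N(C(=O)CS1)C(c1ccccc1)=O)C`. An arrow in the drawing shows a ligand atom that lends electrons to the metal, and arrows from neighbouring carbons stand together for one side-on hold. At the start Cu5 carries bis(dimethylphosphino)ethane, and its two phosphorus atoms, P4 among them, form a chelate ring with the metal. The step is the shift of a hydride from copper to the end carbon of a bound alkene. As the drawing has it, C1-H5 forms while Cu5-H5 and Cu5-C1 break. The drawing of the product then gives an alkyl complex: C1 ends as a methyl group, and C2 stays attached to Cu5 and becomes a stereocentre carrying hydrogen, Cu5, C1 and the chain. The azine link, the thiazolidinone ring and the benzoyl group keep all their bonds. Which carbon of the alkene can take the hydride? The direction of addition was set by the drawing and not found by the calculation, and the direction with Cu5 on C1 is not told here. Can the azine link or a carbonyl group of the ring compete for the hydride? Whether the hydride would take another group of the molecule first was not examined. All three points were computed with paired spins, as a singlet. Both energies and geometries were obtained with a neural network potential, OrbMol v2; OrbMol v2 imitates ωB97M-V/def2-TZVPD; a small network trained at that level on similar steps corrected both geometries and energies. The shape at each of the three points comes first. In the starting form Cu5-H5 is 1.60 Å, at the top of the barrier 1.62 Å, and at the top of the barrier C1-H5 is 1.59 Å, in the final form 1.09 Å. Cu5-C1 passes from 2.13 Å through 2.09 Å at the top of the barrier to 2.98 Å, while in the final form Cu5-C2 is 2.00 Å. In the starting form C2-C1 is 1.36 Å, at the top of the barrier 1.43 Å, in the final form 1.53 Å. At the top of the barrier Cu5-P4 is 2.27 Å, in the final form 2.35 Å. The energies complete the account of the step. The zero is the starting minimum, in gas-phase electronic energy. The hydride shift takes a climb of 14.4 kcal/mol to the saddle point. The barrier belongs to a single initial conformer. The second minimum sits 11.7 kcal/mol below the first, and from there the alkyl complex faces 26.1 kcal/mol for the reverse step. Zero-point energy is missing from the electronic energies, while a hydrogen moves in this step.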